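Which bonds have to be made and broken in `C[Si](C)(C)C[N+:1]([CH-:7][CH:9]=[CH2:5])=[CH2:4]>>C[Si](C)(C)C[N:1]1[CH:7]=[CH:9][CH2:5][CH2:4]1`? As drawn, from left to right, this step is a 1,5-electrocyclisation of a C-vinyl azomethine ylide. You make exactly one new bond: C4-C5 forms, joining the two methylene carbons at the ends of the system. Is any bond broken outright? None is: N1-C4 drops to a single bond, C9-C5 drops to a single bond, and C7-C9 rises to a double bond. What is the molecule on the left? An open chain with two formal charges, positive on N1 and negative on C7. N1 holds C4 by a double bond, C7 by a single bond, and as its third partner the methylene carbon of a trimethylsilylmethyl group. C4 and C5 each carry two hydrogens and no other substituent, and C7 and C9 carry one hydrogen each. And on the right? You have a neutral five-membered ring with one nitrogen and one carbon-carbon double bond. Its atoms run N1, C7, C9, C5, C4 and back to N1. N1 has three single bonds to carbon, and neither N1 nor C7 bears a charge. Electronic energies in the gas phase are used throughout; by reaction energy is meant the difference between the reactant and the product, each at its lowest located minimum; the geometries come from B3LYP-D3(BJ)/def2-SVP and stay the same at both levels. At M06-2X/def2-TZVP this step's reaction energy is -36.5 kcal/mol; at ωB97M-V/def2-TZVP it is -40.3 kcal/mol; that is a shift of -3.8 kcal/mol. For this class (124 counted steps), the shift has its median at -3.5 kcal/mol; -4.4 kcal/mol to -2.1 kcal/mol holds eight of ten; this step, one of those counted, lies inside that span. With a further step of this class in hand, the reaction energy at ωB97M-V/def2-TZVP is estimated as the one at M06-2X/def2-TZVP less 3.5 kcal/mol; 1.4 kcal/mol is the margin, that span's farthest reach from its median; the margin is on the shift between the two levels alone, not on how accurate either level is. Applied to this step, the rule turns -36.5 kcal/mol into -40.0 kcal/mol (less 3.5 kcal/mol), where ωB97M-V/def2-TZVP gives -40.3 kcal/mol; the two values lie 0.3 kcal/mol apart, inside the margin.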